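The bonds to be made and broken can be read from the reaction as drawn, `Clc1cccc(C[C:3]#[CH:2])c1.C[B:7](Cl)[Cl:6]>>C[B:7](Cl)/[C:3](Cc1cccc(Cl)c1)=[CH:2]\[Cl:6]`. C3-B7 forms and C2-Cl6 forms, while B7-Cl6 breaks. The chlorine labelled Cl6 stands on boron on the left and on the terminal carbon C2 on the right. Boron, still bearing its methyl group and its other chlorine, stands on C3, the alkyne carbon that carries the methylene group. C3-C2 is drawn as a triple bond on the left and as a double bond on the right. The chlorine on the benzene ring stays where it is drawn.

The step drawn here, read from left to right, is a haloboration of an alkyne, boron and the halogen adding to one side over four centres.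

Two questions are open from these structures. How high is the saddle point between the two sides, and what is the energy of the right side relative to the left? A third question concerns the levels of theory: how far does each of these numbers differ from one level to the next?

The saddle point and the minima on both sides were optimised at B3LYP-D3(BJ)/def2-SVP, and every other level in this discussion is a single point on those geometries. For the energies, here the level is B3LYP-D3(BJ)/def2-SVP in the gas phase, energies are told in electronic energy and a barrier is measured from the separated molecules, save where something else is named. The calculation arrives at a 14.8 kcal/mol barrier above the separated molecules, in electronic energy at B3LYP-D3(BJ)/def2-SVP in the gas phase. For the whole step it has a reaction energy of -18.8 kcal/mol between the separate, relaxed molecules of the two sides, in electronic energy at B3LYP-D3(BJ)/def2-SVP in the gas phase.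

The next level keeps the basis set of the optimisation and takes another functional. This single point yields an 11.8 kcal/mol barrier above the separated molecules, in electronic energy at PBE0-D3(BJ)/def2-SVP//B3LYP-D3(BJ)/def2-SVP in the gas phase. Going from B3LYP-D3(BJ)/def2-SVP to PBE0-D3(BJ)/def2-SVP//B3LYP-D3(BJ)/def2-SVP, in electronic energy in the gas phase, lowers the barrier, counted from the separated molecules, by 3.0 kcal/mol. The step as a whole then has a reaction energy of -21.6 kcal/mol between the separate, relaxed molecules of the two sides, in electronic energy at PBE0-D3(BJ)/def2-SVP//B3LYP-D3(BJ)/def2-SVP in the gas phase.

Two further levels share a different basis set and differ from each other in functional. The first of the pair comes to a 19.7 kcal/mol barrier above the separated molecules, in electronic energy at M06-2X/6-311+G(d,p)//B3LYP-D3(BJ)/def2-SVP in the gas phase. Going from B3LYP-D3(BJ)/def2-SVP to M06-2X/6-311+G(d,p)//B3LYP-D3(BJ)/def2-SVP, in electronic energy in the gas phase, raises the barrier, counted from the separated molecules, by 4.9 kcal/mol. For the step as a whole, the calculation has a reaction energy of -14.3 kcal/mol between the separate, relaxed molecules of the two sides, in electronic energy at M06-2X/6-311+G(d,p)//B3LYP-D3(BJ)/def2-SVP in the gas phase.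

With the second of the pair, the saddle point stands at a 19.2 kcal/mol barrier above the separated molecules, in electronic energy at ωB97X-D/6-311+G(d,p)//B3LYP-D3(BJ)/def2-SVP in the gas phase. Going from B3LYP-D3(BJ)/def2-SVP to ωB97X-D/6-311+G(d,p)//B3LYP-D3(BJ)/def2-SVP, in electronic energy in the gas phase, raises the barrier, counted from the separated molecules, by 4.4 kcal/mol. The two sides are separated by a reaction energy of -16.0 kcal/mol between the separate, relaxed molecules of the two sides, in electronic energy at ωB97X-D/6-311+G(d,p)//B3LYP-D3(BJ)/def2-SVP in the gas phase.

One more basis set remains, with that functional kept. This last single point returns a 20.6 kcal/mol barrier above the separated molecules, in electronic energy at ωB97X-D/def2-TZVP//B3LYP-D3(BJ)/def2-SVP in the gas phase. Going from B3LYP-D3(BJ)/def2-SVP to ωB97X-D/def2-TZVP//B3LYP-D3(BJ)/def2-SVP, in electronic energy in the gas phase, raises the barrier, counted from the separated molecules, by 5.8 kcal/mol. Between the two sides it places a reaction energy of -15.5 kcal/mol between the separate, relaxed molecules of the two sides, in electronic energy at ωB97X-D/def2-TZVP//B3LYP-D3(BJ)/def2-SVP in the gas phase.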